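How far has this open chain got toward a ring when it stands at the top of its climb?

The step runs `C[C:6](/[CH:2]=[C:1](/c1ccc([N+](=O)[O-])cc1)[CH:8]=[CH2:3])=[C:4]=O>>C[C:6]1=[CH:2][C:1](c2ccc([N+](=O)[O-])cc2)=[CH:8][CH2:3][C:4]1=O`. As drawn, from left to right, this step is a six-electron ring closure of a dienylketene to a cyclohexa-2,4-dienone.

Read the left side starting from the oxygen. C4 carries the oxygen and is doubly bonded to C6, the ketene end of the molecule. C6 bears a methyl group and is joined to C2. C2 is doubly bonded to C1, and C1 bears a phenyl ring with a nitro group para to the chain. C1 is also joined to C8, and C8 is doubly bonded to C3, a methylene end. One bond has to form, C4-C3, and it closes a six-membered ring of C4, C6, C2, C1, C8 and C3. As drawn, the rest is a shuffle of double bonds: C4-C6, C2-C1 and C8-C3 each drop to a single bond, while C6-C2 and C1-C8 each rise to a double bond. The methyl group stands next to C4, one end of the new bond, and the aryl ring stands on C1, the neighbour of C8.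

That leaves plain questions. How long is C4-C3 at the top of the climb? Have the shifting double bonds moved with it? Does charge pass between C4 and C3 on the way?

By bond order is meant the Wiberg bond order in the IAO basis, by charge the IAO charge, at B3LYP-D3(BJ)/def2-SVP. The optimised saddle point has C4-C3 at 2.23 Å at the transition state, set against C4-C3 at 1.52 Å at the product end of the path. That contact carries a C4-C3 bond order of 0.26 at the transition state, and C4-C3 stands at 25% of its change in bond order. This is an early transition state.

Among the bonds drawn double on the left, the calculation has a C4-C6 bond order of 1.41 at the transition state, a C2-C1 bond order of 1.48 and a C8-C3 bond order of 1.64. The bonds that end up double come in with a C6-C2 bond order of 1.29 and a C1-C8 bond order of 1.20. The path runs in one stage.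

On the charge question, the path starts with 0.44 e on C4 at the reactant end of the path, alongside -0.28 e on C3. Next comes 0.40 e on C4 at the transition state, alongside -0.32 e on C3.

What does the climb cost, and where does the step end? What follows is electronic energy at ωB97M-V/def2-TZVP on geometries from B3LYP-D3(BJ)/def2-SVP in the gas phase wherever nothing else is named, with each barrier counted from the minimum at the reactant end of the path. The calculation puts the step at a 10.1 kcal/mol barrier in electronic energy above the minimum at the reactant end of the path at ωB97M-V/def2-TZVP//B3LYP-D3(BJ)/def2-SVP in the gas phase. The closed ring comes with a -33.0 kcal/mol reaction energy in electronic energy between the minima at the two ends of the path at ωB97M-V/def2-TZVP//B3LYP-D3(BJ)/def2-SVP in the gas phase.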